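Let us put two drawings on the board: `C[C:3](=[O:7])/[C:10](C)=[C:9](\C)N>>C[C:3]1=[C:10](C)[C:9](C)(N)[O:7]1`, which we call the first reaction, and `C[N:6]=[N+:5]=[N-:2].C=[C:11]=[C:12]=N>>[H]/N=[C:12]1/[C:11](=C)[N:2]=[N:5][N:6]1C`, which we call the second reaction. Comparing the amino enone that closes on itself to a four-membered ring with the methyl azide that adds to a cumulene to give a five-membered ring, which of the two has the higher barrier, and what happens to the gap between them on the way from electronic energy to free energy?

We start on the left of the first arrow with one open chain, the amino enone `C[C:3](=[O:7])/[C:10](C)=[C:9](\C)N`. Let us walk along it. A methyl group is bonded to the carbonyl carbon C3, and C3 carries O7 through a double bond. Next along the chain comes C10, which bears a methyl group of its own and is joined to C3 by a single bond. C10 is double-bonded to C9, and C9 carries a third methyl group and the amino group. The four atoms O7, C3, C10 and C9 run in a row, with O7 at one end and C9 at the other.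

Now the right of the arrow. C9-O7 forms and joins the two ends of that row, so a four-membered ring closes through O7, C3, C10 and C9. C10-C9 drops to a single bond. C3-C10 rises to a double bond. C3-O7 drops to a single bond. What stands at the end that was absent at the start? A ring with one oxygen in it, and a carbon-carbon double bond inside that ring, between the two methyl-bearing carbons C3 and C10. C9 now has four neighbours: its methyl group, the amino group, O7 and C10. The carbonyl group is gone.

On the left of the second arrow stand two molecules. Methyl azide, `C[N:6]=[N+:5]=[N-:2]`, is a chain of three nitrogens: N6 carries the methyl group, N5 in the middle carries the formal positive charge, and the terminal N2 carries the formal negative charge. Its partner, `C=[C:11]=[C:12]=N`, is a cumulene of three carbons and one nitrogen: a methylene end, then C11, then C12, then an imine nitrogen that bears one hydrogen. Three double bonds run in a row along it.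

Two bonds form: C11-N2 and N6-C12. Each end of the azide chain is tied to one of the two inner carbons of the cumulene, so a five-membered ring closes through C12, C11, N2, N5 and N6. N6-N5 drops to a single bond, and C12-C11 drops to a single bond. N5-N2 is drawn double on both sides of the arrow, and the formal charges on N5 and N2 are gone from the drawn product. Outside the ring, C11 keeps its double bond to the methylene carbon, C12 keeps its double bond to the imine nitrogen, and the methyl group stays on N6.

Now both drawings side by side. The two reactions share no molecule, and each arrow ends in a single molecule with one ring in it. The first reaction's ring has four atoms, one of them oxygen; the second reaction's ring has five atoms, three of them nitrogen. The first ring holds a double bond between two carbons, while the second holds one between two nitrogens and has two double bonds leaving its carbons. At the saddle point the reacting atoms form a ring of four atoms in the first reaction and a ring of five in the second. Counting the molecules left of each arrow, the second reaction starts from two molecules, the first reaction from one; in neither is a hydrogen among the atoms whose bonds form or break.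

All barriers here stand at ωB97M-V/def2-TZVP on geometries from B3LYP-D3(BJ)/def2-SVP in the gas phase; the first reaction's barriers are counted from the minimum at the reactant end of the path, the second's from the separated molecules. Temperature 298.15 K; zero-point and thermal terms from a frequency calculation at B3LYP-D3(BJ)/def2-SVP. The barrier of the first reaction, kind by kind, in kcal/mol: 33.2 (electronic energy), 32.7 (with zero-point energy), 32.2 (enthalpy), 33.6 (free energy, harmonic, 1 atm), 33.3 (free energy, low modes after Grimme, 1 M). The second reaction's barrier in kcal/mol: electronic energy 21.3; with zero-point energy 22.1; enthalpy 21.5; free energy (harmonic, 1 atm) 33.3; free energy (low modes after Grimme, 1 M) 32.0. From 1 atm to 1 M: the second reaction's free-energy barrier, in which two molecules become one saddle point, falls by 1.9 kcal/mol at 298.15 K (RT ln 24.46); the first reaction's, in which one species goes in, stays as it is. Apart from the standard state, the last step moves the first reaction's barrier by about -0.4 and the second's by about +0.6 kcal/mol: the low modes' treatment after Grimme.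

Back to the question beside the drawings, the amino enone closing to its four-membered ring and the azide adding to the cumulene: in electronic energy the first reaction's barrier is the higher by 11.9 kcal/mol, in free energy (low modes after Grimme, 1 M) by 1.3 kcal/mol: the gap has shrunk by 10.6 kcal/mol.

We keep both drawings in view, the four-membered ring from one chain and the five-membered ring from two molecules. Zero-point energy gives -1.3, the step to enthalpy +0.1, the step to free energy -10.4 and the last step +1.0 kcal/mol to the first reaction's barrier less the second's: in sum -10.6 kcal/mol, from +11.9 kcal/mol in electronic energy to +1.3 kcal/mol in free energy (low modes after Grimme, 1 M); a plus raises the first reaction's barrier against the second's. No other step moves the gap as far as the step to free energy does; the parts of the step to free energy and of the last step have opposite signs.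

Side by side, for the azide addition and the enone closure, from enthalpy to free energy (harmonic, 1 atm) the second reaction's barrier shifts by +11.8 and the first reaction's by +1.4 kcal/mol; 10.4 kcal/mol lies between the two steps, and the higher one is the second reaction's.

One molecule goes in at the first arrow, and it is still one structure at its saddle point. Of the first reaction's step of +1.4 kcal/mol from enthalpy to free energy (harmonic, 1 atm), translation gives 0.0, rotation 0.0, the vibrations +1.4 kcal/mol. The second arrow has two molecules on its left, and C11-N2 and N6-C12, the two bonds that form, tie them into one structure at the saddle point. The second reaction's step from enthalpy to free energy (harmonic, 1 atm), +11.8 kcal/mol, by its parts: +10.7 from translation, +5.0 from rotation, -3.9 kcal/mol from vibrations. Putting the lone amino enone beside the azide and its partner, translation and rotation, the motion of whole molecules, move the second reaction's barrier by +15.7 and the first reaction's by 0.0 kcal/mol: in the second reaction the vibrations give back a part of what the lost motion costs.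

For our pair, the chain that closes on itself and the two molecules that join, the step from enthalpy to free energy is the higher for the reaction from two molecules, as in 100 of 100 pairs of this kind. Two molecules that move and turn freely become one structure at the saddle point; motions of whole molecules become vibrations, entropy is lost, and at 298.15 K that loss raises the free-energy barrier.

Looking once again at both drawings, in both reactions the step that moves the barrier most is the step from enthalpy to free energy (harmonic, 1 atm): +1.4 kcal/mol in the first, +11.8 kcal/mol in the second.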